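What barrier and what transition state does the step `C[N:5]([C:6](C(F)(F)F)=[O:8])[Si:9](C)(C)C>>C/[N:5]=[C:6](\C(F)(F)F)[O:8][Si:9](C)(C)C` have?

On seeing the structures the forecaster pictured Si9 bound to both N5 and O8 at the transition state. It reasoned that silicon would tolerate such a hypervalent arrangement well, and that the migration would be much easier than the shift of a carbon group.

As drawn, from left to right, this step is a 1,3-shift of a silyl group from nitrogen to oxygen.

As drawn, Si9 carries three methyl groups and sits on N5, which also bears a methyl group and C6. C6 bears the trifluoromethyl group and is double-bonded to O8. Across the step Si9-O8 forms and Si9-N5 breaks, while N5-C6 rises to a double bond and C6-O8 drops to a single bond.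

The forecaster expected the groups to pull on the barrier in opposite directions. It reasoned that the trifluoromethyl group on C6 would withdraw electron density, and, mistakenly, that this would weaken the push of the nitrogen lone pair into the carbonyl, a push that such withdrawal in fact strengthens. It reasoned as well that O8 would then have less negative charge to offer the incoming silicon. The forecaster expected the three methyl groups on Si9 to add some pressure at the transition state. The forecaster judged the methyl group on N5 to be largely a spectator. The forecaster concluded that these influences would settle into one estimate of the barrier.

For the geometry, the forecaster expected both silicon bonds to be partly formed at the saddle point. It reasoned that the silicon-nitrogen bond would stay slightly longer than the silicon-oxygen bond, since a nitrogen contact should be intrinsically longer. The forecaster argued that the step would swap a silicon-nitrogen bond for a silicon-oxygen bond of comparable strength, a mistaken premise, since silicon-oxygen bonds are as a rule markedly stronger. It concluded that the transition state would sit near the middle of the path.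

Now to the computed path. The path runs in one stage. The saddle point that connects the two minima has a single imaginary frequency of 200i cm-1.

The bond that breaks is the place to begin. The optimised structures have Si9-N5 at 1.83 Å at the reactant end of the path and Si9-N5 at 2.09 Å at the transition state. The forecast of 2.15 Å for Si9-N5 is 0.06 Å longer than the calculated value and counts as a hit.

The bond that forms comes next, with Si9-O8 at 1.73 Å at the product end of the path and Si9-O8 at 2.02 Å at the transition state. The forecast of 2.05 Å for Si9-O8 is 0.03 Å longer than the calculated value and counts as a hit.

The electronic structure of the saddle point is the next question. The bond orders are of Wiberg's kind, in the IAO basis and the charges are IAO charges, at B3LYP-D3(BJ)/def2-SVP. The nitrogen end of the shift has N5 with a charge of -0.41 e at the reactant end of the path and N5 with a charge of -0.33 e at the transition state. The oxygen end has O8 with a charge of -0.46 e at the reactant end of the path and O8 with a charge of -0.51 e at the transition state. The migrating atom has Si9 with a charge of 1.20 e at the reactant end of the path and Si9 with a charge of 1.21 e at the transition state.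

The two silicon bonds carry an Si9-O8 bond order of 0.39 and an Si9-N5 bond order of 0.42. The other two changing bonds carry an N5-C6 bond order of 1.56 and a C6-O8 bond order of 1.34. In the vibration that crosses the saddle, Si9-O8 makes up 58% of the stretching of the two forming and breaking bonds in the imaginary mode, and Si9-N5 makes up 42% of the stretching of the two forming and breaking bonds in the imaginary mode. Counted by bond order, Si9-O8 stands at 55% of its change in bond order at the transition state, and Si9-N5 stands at 45% of its change in bond order. The two forming and breaking bonds have made 50% of their change in bond order on average. The blind forecast that the transition state would be central holds: the saddle point is central.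

Last come the energies, and unless something else is named, an energy here is an electronic energy at ωB97M-V/def2-TZVP on geometries from B3LYP-D3(BJ)/def2-SVP in the gas phase, and a barrier is counted from the reactant at its lowest located minimum. The two sides of the step are separated by a 2.1 kcal/mol reaction energy in electronic energy between the separate, relaxed molecules of the two sides at ωB97M-V/def2-TZVP//B3LYP-D3(BJ)/def2-SVP in the gas phase.

How far does a surrounding continuum move the barrier? Going from the gas phase to a conductor-like polarizable continuum model of acetonitrile at B3LYP-D3(BJ)/def2-SVP, in electronic energy, raises the barrier, counted from the reactant at its lowest located minimum, by 1.3 kcal/mol. Going from the gas phase to a conductor-like polarizable continuum model of toluene at B3LYP-D3(BJ)/def2-SVP, in electronic energy, moves the barrier, counted from the reactant at its lowest located minimum, by 0.7 kcal/mol, which counts as about the same.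

The barrier in electronic energy above the reactant at its lowest located minimum in the gas phase, always with the saddle point and the minima on both sides as optimised at B3LYP-D3(BJ)/def2-SVP, comes to 20.8 kcal/mol at B3LYP-D3(BJ)/def2-SVP, 20.1 kcal/mol at M06-2X/6-31G(d), 20.6 kcal/mol at M06-2X/def2-TZVP, 20.1 kcal/mol at ωB97X-D/def2-TZVP and 18.9 kcal/mol at ωB97M-V/def2-TZVP. The blind forecast of 24.0 kcal/mol for the barrier in electronic energy above the reactant at its lowest located minimum at ωB97M-V/def2-TZVP//B3LYP-D3(BJ)/def2-SVP in the gas phase lies 5.1 kcal/mol over the calculated value.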